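How far along its path does the saddle point of this step lie, and does this step go with the others of its class?

Let us begin with the drawing and with the groups on the reacting atoms: `C/[CH:8]=[CH:3]/[CH2:4][SiH2:5]c1ccncc1>>C[C@@H:8]([CH:3]=[CH2:4])[SiH2:5]c1ccncc1`. On the left, C8 carries a methyl group and one hydrogen, and a double bond joins it to C3, which carries one hydrogen. A single bond joins C3 to C4, a methylene carbon, and C4 is bonded to the silicon, Si5. Si5 carries two hydrogens and a pyridine ring. That ring is attached to silicon through the ring carbon opposite the ring nitrogen. The pyridine ring has six atoms, five carbons and one nitrogen. The double bond between C8 and C3 is drawn trans, with the methyl group and C4 on opposite sides of it. On the right, C8 is a stereocentre bearing four different groups: the methyl group, one hydrogen, Si5 and C3. C3 is now double-bonded to C4, and C4 is a methylene end.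

The step drawn here, read from left to right, is a 1,3-silyl shift of an allylsilane.

Now take the changes bond by bond, starting at silicon. Si5-C4 breaks. Si5-C8 is the new bond. C3 lies between those two carbons, and as drawn it is bonded to silicon on neither side of the arrow. C4-C3 rises to a double bond, and C3-C8 drops to a single bond. One bond forms and one bond breaks, while the other two change their order. So the silicon moves from one end of a three-carbon chain to the other, and the double bond moves the opposite way along the same chain. The silicon leaves a methylene carbon and arrives at the carbon that carries the methyl group. Its two hydrogens and its pyridine ring stay on it throughout, and the methyl group stays on its carbon. Reactant and product are isomers, with the same atoms on both sides of the arrow.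

Energies are electronic, at B3LYP-D3(BJ)/def2-SVP in the gas phase, counted from the minimum at the reactant end of the path; how far a bond has come means the share made of its change in Wiberg bond order between the path's two ends. The step has a barrier of 48.2 kcal/mol and a reaction energy of +3.4 kcal/mol. The saddle point in numbers: Si5-C8 2.28 Å (bond order 0.29) and Si5-C4 2.33 Å (bond order 0.27). 52%: so far, on the mean, the two forming and breaking bonds have come at the saddle point; over 45 steps of the class, computed alike, the median is 52%, and the middle eight tenths run from 50% to 54%: this step lies inside that span. Cut in two at their median reaction energy, +4.2 kcal/mol, these steps part so: the less uphill half has its saddle points at a median of 51%, the other half at 53%: in this class the bonds have come less far at the saddle points of the less uphill steps; this step is of the less uphill half. Three classes computed alike, in the order of their median reaction energies, each with that median and with the median of how far the bonds have come at its saddle points: a hydride shift from boron to carbon in the Lewis adduct of a borane and a carbonyl compound, 85 steps: -37.5 kcal/mol, 10%; a [3,3]-sigmatropic rearrangement of an allylic cyanate or thiocyanate to an isocyanate or isothiocyanate, 162 steps: -29.8 kcal/mol, 38%; this step's class, 45 steps: +4.2 kcal/mol, 52%. Over the steps of this step's class the bond in Si5-C8's place is the further along at the saddle point in 0 of every 100, the one in Si5-C4's place in 100; in 0 the two are level or no call can be made; in this step Si5-C4 is the further along. Within 2 points of the median of this step's class: there lie eight of ten or more of its steps, and so much a next step of the class has to allow for; less far the less uphill that next step is.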